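Notes to self on what "the barrier" means for this cycloaddition. Start from the drawings. The diene `C/[CH:8]=[CH:5]/[CH:4]=[CH:3]/OC` has a methoxy group on C3 and a methyl group on C8. The partner `[CH2:7]=[CH:1]C=O` has a formyl group on C1, and C7 is a plain methylene end. Two bonds form, C8-C7 and C3-C1, so a six-membered ring closes in `CO[C@@H:3]1[CH:4]=[CH:5][C@H:8](C)[CH2:7][C@@H:1]1C=O`. Inside the diene, C8-C5 and C4-C3 each drop to a single bond, while C5-C4 rises to a double bond. In the other partner, C7-C1 drops to a single bond. The methoxy and formyl groups end up on neighbouring ring carbons. The saddle point is endo, with a ring of six reacting atoms.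

From the structures alone, the forecaster reasoned that the methoxy group pushes electron density into the diene and that the formyl group pulls it out of the alkene. It thought that this complementary pairing should bring the climb below that of an unsubstituted pair. The methyl group on C8 was expected to cost only slightly. For the reaction energy, the forecaster argued that trading two pi bonds for two sigma bonds should release a lot of energy, and that the conjugation given up in both partners would take some of it back.

Convention before any number: energies are given in electronic energy at ωB97M-V/def2-TZVP//B3LYP-D3(BJ)/def2-SVP in the gas phase, unless something else is named, and a barrier is counted from the separated molecules. For the climb to the saddle point the calculation gives a barrier in electronic energy above the separated molecules at ωB97M-V/def2-TZVP//B3LYP-D3(BJ)/def2-SVP in the gas phase that comes to 15.2 kcal/mol. The blind forecast of 16.0 kcal/mol for the barrier in electronic energy above the separated molecules at ωB97M-V/def2-TZVP//B3LYP-D3(BJ)/def2-SVP in the gas phase was 0.8 kcal/mol too high, which counts as a hit. The whole step comes out with a reaction energy of -39.8 kcal/mol in electronic energy between the separate, relaxed molecules of the two sides at ωB97M-V/def2-TZVP//B3LYP-D3(BJ)/def2-SVP in the gas phase. On that energy balance: the blind forecast of -40.0 kcal/mol for the reaction energy in electronic energy between the separate, relaxed molecules of the two sides at ωB97M-V/def2-TZVP//B3LYP-D3(BJ)/def2-SVP in the gas phase was 0.2 kcal/mol too low, which counts as a hit.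

Now the starting point of the count. The two partners can sit in a complex, and with that as zero the same saddle point has a barrier in electronic energy above the complex of the two partners at ωB97M-V/def2-TZVP//B3LYP-D3(BJ)/def2-SVP in the gas phase that comes to 14.9 kcal/mol.

Next, the level of theory on fixed geometries: keeping the structures of the saddle point and of the minima on both sides as B3LYP-D3(BJ)/def2-SVP gave them, the barrier in electronic energy above the separated molecules in the gas phase is 8.0 kcal/mol at B3LYP-D3(BJ)/def2-SVP, 11.1 kcal/mol at M06-2X/6-31G(d), 13.8 kcal/mol at ωB97X-D/6-311+G(d,p), 11.6 kcal/mol at ωB97X-D/def2-SVP and 15.2 kcal/mol at ωB97M-V/def2-TZVP. Each shift is worth noting against the geometry's own level. To begin, set against B3LYP-D3(BJ)/def2-SVP, M06-2X/6-31G(d)//B3LYP-D3(BJ)/def2-SVP raises the barrier, counted from the separated molecules, by 3.0 kcal/mol, both in electronic energy in the gas phase. Then set against B3LYP-D3(BJ)/def2-SVP, ωB97X-D/def2-SVP//B3LYP-D3(BJ)/def2-SVP raises the barrier, counted from the separated molecules, by 3.6 kcal/mol, both in electronic energy in the gas phase. With the other basis for that functional, set against B3LYP-D3(BJ)/def2-SVP, ωB97X-D/6-311+G(d,p)//B3LYP-D3(BJ)/def2-SVP raises the barrier, counted from the separated molecules, by 5.8 kcal/mol, both in electronic energy in the gas phase.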